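On the ketene side, `O=[C:5]=[CH:8]Cl` carries a chlorine and a hydrogen on C8, and C8 is doubly bonded to C5, the carbon that also bears the ketene oxygen. On the aldehyde side, `FC(F)(F)[CH:2]=[O:4]` has a trifluoromethyl group and a hydrogen on C2, and C2 is doubly bonded to O4. The first molecule is chloroketene and the second is trifluoroacetaldehyde. Two new bonds must form, C8-C2 and C5-O4. C8-C5 drops to a single bond, and C2-O4 drops to a single bond. The product is a lactone with a ring of four atoms. Read as drawn, C5 ends as the ring carbonyl carbon, bonded to O4 and C8, while C2 ends bonded to O4 and C8 and still bears its hydrogen and trifluoromethyl group.

Both paths share this list of bonds. They part in the relative configuration of the two new stereocentres, C8 with its chlorine and C2 with its trifluoromethyl group. The trans lactone path ends in `O=C1O[C@H](C(F)(F)F)[C@H]1Cl`, and the cis lactone path ends in `O=C1O[C@@H](C(F)(F)F)[C@H]1Cl`.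

The forecaster pictured the trifluoromethyl group turning one of two ways during the approach, toward the ketene oxygen or toward the chlorine on C8. The forecaster reasoned that the group would stay remote from the ketene oxygen and its developing negative charge. It reasoned that the C8-C2 bond would still be long at the transition state, so that chlorine and the trifluoromethyl group would not yet repel each other strongly. That approach was thought to collapse to the cis lactone. The forecaster expected that the cis lactone path would have the lower barrier.

The level is ωB97M-V/def2-TZVP//B3LYP-D3(BJ)/def2-SVP in the gas phase and the energies are given in electronic energy, unless something else is named; a barrier is counted from the separated molecules. Concerning the two barriers, the blind forecast that the cis lactone path would have the lower barrier does not hold: the barrier in electronic energy above the separated molecules at ωB97M-V/def2-TZVP//B3LYP-D3(BJ)/def2-SVP in the gas phase on the trans lactone path, 16.1 kcal/mol, and that on the cis lactone path, 16.2 kcal/mol, are about the same. Stated as a gap, the barrier in electronic energy above the separated molecules at ωB97M-V/def2-TZVP//B3LYP-D3(BJ)/def2-SVP in the gas phase of the cis lactone path and that of the trans lactone path lie 0.1 kcal/mol apart, which counts as about the same. The trans lactone path and the cis lactone path lie too close to name a winner.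

The two saddle points themselves come next. For what follows, by bond order is meant the Wiberg bond order in the IAO basis, by charge the IAO charge, at B3LYP-D3(BJ)/def2-SVP. On their place along the reaction coordinate, the transition state is early in both paths. The two paths are about the same in the mean share of their change in bond order that the two forming bonds have made, the charge on C8, the charge on C5 and the charge on C2, all at the transition state.

The remaining comparisons come one at a time. The first concerns the two forming bonds, C8-C2 and C5-O4, and the balance between them. The synchronicity at the transition state of the cis lactone path, 0.76, is smaller than that at the transition state of the trans lactone path, 0.87. The second concerns O4, the aldehyde oxygen that ends up in the ring. The trans lactone path shows a charge of -0.43 e on O4 at the transition state of the trans lactone path, and the cis lactone path shows a charge of -0.45 e on O4 at the transition state of the cis lactone path.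

The two products carry the same atoms in the same ring, and they differ in the relative configuration of C8 and C2. For these two end points, the reaction energy in electronic energy between the separate, relaxed molecules of the two sides at ωB97M-V/def2-TZVP//B3LYP-D3(BJ)/def2-SVP in the gas phase on the cis lactone path, -40.4 kcal/mol, is higher than that on the trans lactone path, -42.3 kcal/mol. Returning to the two saddle points, the barrier in electronic energy above the separated molecules at B3LYP-D3(BJ)/def2-SVP in the gas phase on the trans lactone path, 12.1 kcal/mol, and that on the cis lactone path, 12.4 kcal/mol, are about the same.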